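Let us stand at the reactant end, with every bond still as drawn. On the board we have `C[C:1]1([N:5]=[C:7]=O)[O:6][C:8]1(O)[NH2:4]`. It holds a three-membered ring made of C1, O6 and C8. C1 carries a methyl group and the isocyanate nitrogen N5, which is joined to C7. C8 carries a hydroxyl group and the amino nitrogen N4. Across from it we draw the product, `C/[C:1](=[N:5]/[C:7](=O)[NH2:4])[C:8](O)=[O:6]`, an open chain.

We read off what has to happen. The amino nitrogen leaves one carbon for another: C8-N4 breaks, and C7-N4 forms. The ring opens where C1-O6 breaks. Around these three, C1-N5 rises to a double bond, C7-N5 drops to a single bond, and C8-O6 rises to a double bond, which leaves C8 as the carbon of a carboxylic acid group. If we trace C7, N5, C1, O6, C8 and N4, the reacting atoms form a ring of six at the transition state.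

That leaves us with questions. Which of the three bonds changes when? Where on the path does the transition state lie? How high is it?

Two conventions, then we walk. For every word on how far a bond has come, bond orders are Wiberg bond orders in the IAO basis and charges are IAO charges. For the energies, unless something else is named, an energy here is an electronic energy at B3LYP-D3(BJ)/def2-SVP in the gas phase, and a barrier is counted from the minimum at the reactant end of the path.

We start near the reactant end and look at the gap between N4 and C7, and at the two bonds that are to break. In the calculation, 2% into the stretch of the path in which the bonds change, the electronic energy at B3LYP-D3(BJ)/def2-SVP in the gas phase stands at 4.7 kcal/mol above the minimum at the reactant end of the path; C7-N4 is 2.31 Å long (bond order 0.12), C1-O6 is 1.51 Å long (0.81), C8-N4 is 1.43 Å long (1.00).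

Now the question of sequence, for the ring bond against the new bond. The computed bond orders say that along the path C1-O6 changes before C7-N4. For the ring bond against the other breaking bond, along the path C8-N4 lags behind C1-O6.

Where is the top? We find that the transition state comes at 27% of the stretch of the path in which the bonds change, and judged by how far the bond changes have come, the transition state is early. The climb to it comes out as a 13.6 kcal/mol barrier in electronic energy above the minimum at the reactant end of the path at B3LYP-D3(BJ)/def2-SVP in the gas phase. On the same geometries, the second functional gives a 16.3 kcal/mol barrier in electronic energy above the minimum at the reactant end of the path at ωB97M-V/def2-TZVP//B3LYP-D3(BJ)/def2-SVP in the gas phase.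

Beyond the top, we keep our eyes on N4, which still has to let go of C8, and on the distance between C1 and O6. Toward the product end, 74% into the stretch of the path in which the bonds change, the electronic energy at B3LYP-D3(BJ)/def2-SVP in the gas phase stands at 4.8 kcal/mol below the minimum at the reactant end of the path; C7-N4 is 1.45 Å long (bond order 0.95), C1-O6 is 2.33 Å long (0.08), C8-N4 is 2.05 Å long (0.23).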